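`c1c(ccc(-n2c([c:7]([Cl:2])nc2CC)-c2c(cccc2F)F)c1)Cl.c1cc[n-:3]n1`

We have two bonds to keep our eyes on, C7-N3 and C7-Cl2, and here is the step that holds them: `c1c(ccc(-n2c([c:7]([Cl:2])nc2CC)-c2c(cccc2F)F)c1)Cl.c1cc[n-:3]n1>>Fc1c(-c2[c:7](nc(CC)n2-c2ccc(Cl)cc2)-[n:3]2cccn2)c(F)ccc1.[Cl-:2]`. C7-N3 forms and C7-Cl2 breaks. The change drawn is an attack by an anion on a halogen-bearing aromatic carbon. Let us read the left side. In the substrate, `c1(ccc(Cl)cc1)-n1c(CC)n[c:7]([Cl:2])c1-c1c(cccc1F)F`, C7 is a ring carbon that carries Cl2. Its ring neighbours are a ring nitrogen and the ring carbon that bears the difluorophenyl group. In the pyrazolide, `c1[n-:3]ncc1`, the formal negative charge stands on N3. On the right side, C7 bears the pyrazole ring through N3, and Cl2 stands alone as chloride, with the negative charge.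

Now, how high is this step? Which kind of energy do we quote, and from which zero? Does the number stay put when we change either one?

Before any energy goes on the board, we fix the setting: counting starts at the isolated molecules, with gas-phase electronic energy, if nothing else is said. OrbMol v2 (a neural network potential) yielded the structures and energies. For our saddle point the computation gives a barrier that comes to 7.7 kcal/mol above the separate molecules, in electronic energy. The barrier belongs to one starting conformer.

Next on the board comes the kind of energy. The treatment of low modes after Grimme gives each vibration an entropy between that of a harmonic oscillator and that of a free rotor, closer to the rotor the softer the vibration, while zero-point energy and enthalpy stay harmonic. Free energy (298 K, 1 atm, low modes treated after Grimme) in place of electronic energy lifts the barrier counted from the separated molecules by 13.0 kcal/mol. Beside our opening figure we now write a barrier that comes to 20.7 kcal/mol above the isolated molecules, in free energy.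

From where do we count? Two partners give us two candidates: the molecules apart, and the pair that they form. The electronic barrier is 20.0 kcal/mol higher from the complex of the two partners than from the separate molecules. The board now carries a barrier that comes to 27.7 kcal/mol above the complex of both partners, in electronic energy. Next to it we write a barrier that comes to 28.1 kcal/mol above the partners' complex, in free energy.

Where does the step go? This step has a reaction energy that comes to -27.7 kcal/mol between the minima at either end, with the products together as one complex (a count from the complex of the reactants, not from the separated molecules), in electronic energy. The potential was built to copy ωB97M-V in def2-TZVPD. To match DFT on similar steps, the energy of the saddle point was lowered by three tenths of a kcal/mol.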